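Bonds to settle in `C/[N:8]=[C:2](C)/[CH:1]=[C:6](/Cl)[CH3:5]>>C[NH:8]/[C:2](C)=[CH:1]\[C:6](Cl)=[CH2:5]`: H5-N8 forms, H5-C5 breaks. As drawn, from left to right, this step is a [1,5] sigmatropic shift of hydrogen from a methyl group, cis to the imine carbon and facing the lone pair of nitrogen, to the nitrogen of a 1-azadiene, giving a dienamine.

In the reactant N8 bears a methyl group and a double bond to C2. C2 bears a methyl group of its own and is joined to C1, which carries one hydrogen and a double bond to C6. C6 bears chlorine and C5, the methyl carbon that gives up H5. C2-N8 drops to a single bond and C1-C2 rises to a double bond. C6-C1 drops to a single bond and C5-C6 rises to a double bond. The product carries the former H5 on N8, now an amine nitrogen, and C5 is a methylene end.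

Barriers from the reactant at its lowest located minimum, in electronic energy, in the gas phase, on geometries optimised at B3LYP-D3(BJ)/def2-SVP. Between B3LYP-D3(BJ)/def2-SVP and B3LYP-D3(BJ)/def2-TZVP this step's barrier moves by +1.4 kcal/mol: from 22.2 kcal/mol to 23.6 kcal/mol. Its class, 193 steps computed alike, has a median of +1.8 kcal/mol for that change, with eight of ten from +1.5 kcal/mol to +2.7 kcal/mol: this step lies under the lower end of that span. On a next step computed alike the B3LYP-D3(BJ)/def2-SVP barrier and the class's median together estimate the barrier that B3LYP-D3(BJ)/def2-TZVP would give, allowance 0.9 kcal/mol: no fewer than eight of ten counted steps lay within the allowance. With nothing added this step's barriers at B3LYP-D3(BJ)/def2-SVP and at B3LYP-D3(BJ)/def2-TZVP lie 1.4 kcal/mol apart; the sum with the median, 24.0 kcal/mol, is 0.4 kcal/mol off, within the allowance; that allowance is the span's longer side from the median: a step can lie beyond the end nearer the median and within the allowance. This step is one of the 193 steps counted.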